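Bonds to make and unmake, straight from the labels: `N#CC[C:8](CC#N)=[S+:4][O-:1].C[C:7]#[C:3]C(F)(F)F>>C[C:7]1=[C:3](C(F)(F)F)[O:1][S:4][C:8]1(CC#N)CC#N`. Two bonds form, C8-C7 and O1-C3; as drawn, none comes apart. The step drawn here, read from left to right, is a 1,3-dipolar cycloaddition of a sulfine (a thiocarbonyl oxide) to an alkyne.

The sulfine is `N#CC[C:8](CC#N)=[S+:4][O-:1]`. Its C8 carries a double bond to S4 and two identical cyanomethyl groups, each a methylene joined to a cyano group, and it has no hydrogen. S4 holds the formal plus charge. O1, bonded to S4 alone, holds the formal minus charge. C8, S4 and O1 are the three-atom unit of the cycloaddition.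

The alkyne is `C[C:7]#[C:3]C(F)(F)F`, with its triple bond between C7 and C3. Neither end bears a hydrogen: C7 carries a methyl group and C3 a trifluoromethyl group. The two ends differ, so the drawing has to say which goes where. It pairs C8 with the methyl-bearing C7, and O1 with the trifluoromethyl-bearing C3.

C8-S4 drops to a single bond. C7-C3 drops to a double bond. S4 and O1 stay linked by a bond drawn single on both sides, and neither atom keeps a formal charge.

New in the product `C[C:7]1=[C:3](C(F)(F)F)[O:1][S:4][C:8]1(CC#N)CC#N` is a five-membered ring of C8, C7, C3, O1 and S4. C8 is now a saturated carbon bearing S4, C7 and both cyanomethyl groups. C7 still has its methyl group, and C3 has its trifluoromethyl group beside the new bond to O1.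

Geometries from B3LYP-D3(BJ)/def2-SVP; on them electronic energies in the gas phase, barriers from the separated molecules. Between B3LYP-D3(BJ)/def2-SVP and B3LYP-D3(BJ)/def2-TZVP this step's barrier moves by +8.6 kcal/mol: from 13.1 kcal/mol to 21.7 kcal/mol. The class's own record, 511 steps computed alike: a median move of +8.2 kcal/mol, eight of ten from +6.9 kcal/mol to +9.8 kcal/mol: this step lies inside that span. In eight of ten or more of these steps the class's median, added to the barrier at B3LYP-D3(BJ)/def2-SVP, gave the barrier at B3LYP-D3(BJ)/def2-TZVP to within 1.6 kcal/mol: on a next step of the class computed alike allow for that much. For this step too the sum came within the allowance: 21.3 kcal/mol, 0.4 kcal/mol from its barrier at B3LYP-D3(BJ)/def2-TZVP.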